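A: Take the bonds in `C[C:7]1=[CH:9][C:2](=O)[C@@:6]1(C)c1cccnc1>>C/[C:7]([CH:9]=[C:2]=O)=[C:6](/C)c1cccnc1`. C2-C6 breaks, and no bond forms between atoms that were apart in the reactant.

B: What happens at the other ring bonds, then?

A: C2-C9 rises to a double bond, C7-C6 rises to a double bond, and C9-C7 drops to a single bond.

B: Go through the atoms. What does C2 carry in the reactant?

A: C2 is the carbonyl carbon of the four-membered ring, joined to C6, to C9 and to its oxygen. In the product it is bonded to C9 and to the oxygen alone, with a double bond to each, so it is the middle carbon of a ketene.

B: And C6?

A: C6 bears a methyl group, the six-membered nitrogen ring, C7 and C2, and it is a stereocentre. In the product it has three neighbours, with a double bond to C7, and the stereocentre is gone.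

B: That leaves C7 and C9.

A: C7 holds the other methyl group and C9 holds the one ring hydrogen. In the reactant they share the double bond of the ring. In the product a single bond joins them, and C9 links the C7-C6 double bond to the ketene.

B: What does the drawn product fix at that double bond?

A: The two methyl groups stand on opposite sides of C7-C6, and the six-membered nitrogen ring shares a side with the methyl group on C7.

B: So one ring bond opens, the four-membered ring is gone, and the open chain is a vinylketene. What does the opening cost?

A: Energies are electronic, at B3LYP-D3(BJ)/def2-SVP; the barrier is counted from the minimum at the reactant end of the path; each number in a solvent rests on single points at the gas-phase geometries and is set against the gas phase; 0.5 kcal/mol or less counts as about the same.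

B: The calculation gives the ring opening a barrier of 24.5 kcal/mol in the gas phase.

A: For acetonitrile, the conductor-like model raises the barrier by 1.9 kcal/mol; SMD raises it by 1.9 kcal/mol.

B: For toluene, the conductor-like model raises the barrier by 1.0 kcal/mol; SMD raises it by 1.0 kcal/mol.

A: Of the two solvents in the conductor-like model, acetonitrile gives the higher barrier, by 0.9 kcal/mol.

B: The charges are IAO charges.

B: The labelled atoms are the ring carbons of the reactant, C2, C6, C7 and C9: C2-C6 breaks, C2-C9 and C7-C6 each rise to a double bond, and C9-C7 drops to a single bond.

A: Signs aside, the labelled atoms bear 0.16 e more charge at the transition state than at the reactant end of the path.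

A: In every 100 steps computed alike whose labelled atoms bear over 0.10 e more charge, signs aside, at the transition state, acetonitrile in the conductor-like model lowers the barrier in 64, raises it in 15 and leaves it about the same in 21: this step belongs to the 15 with the higher barrier; in SMD acetonitrile raises this step's barrier.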